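In `Clc1cccc([N:9]=[N+:2]=[N-:1])c1.C[C:7]([N+](=O)[O-])=[CH2:5]>>C[C@@:7]1([N+](=O)[O-])[N:1]=[N:2][N:9](c2cccc(Cl)c2)[CH2:5]1`, N9-C5 and N1-C7 are the two bonds to form, and what gives way is a double bond in each molecule: N9-N2 drops to a single bond, and C5-C7 drops to a single bond.

The step drawn here, read from left to right, is a 1,3-dipolar cycloaddition of an azide to an alkene.

What are the two molecules? The azide `[N-:1]=[N+:2]=[N:9]c1cccc(Cl)c1` is a chain of three nitrogens, N9, N2 and N1, standing on a benzene ring through N9. N2 carries a formal positive charge and N1 a formal negative one. A chlorine sits on the ring, meta to N9. The alkene `[CH2:5]=[C:7](C)[N+](=O)[O-]` has two carbons joined by the double bond: C7 bears a methyl group and a nitro group, and C5 is a methylene end.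

Which end meets which? The terminal nitrogen N1 joins C7, the carbon with the methyl and nitro groups. N9, the nitrogen with the chloroaryl ring, joins the methylene carbon C5.

What does the product look like? `C[C@:7]1([N+](=O)[O-])[CH2:5][N:9](c2cccc(Cl)c2)[N:2]=[N:1]1` holds a five-membered ring, running C7, N1, N2, N9, C5, with a double bond between N1 and N2. The formal charges of the azide are gone from N1 and N2. N9 carries the chloroaryl ring and has single bonds to N2 and C5. C7 carries four different groups, the methyl group, the nitro group, N1 and C5, and it is drawn as a stereocentre of one configuration.

What shape do the reacting atoms take at the saddle point? There they form a ring of five atoms.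

Every structure stays as optimised in the gas phase; a solvent model changes the energy alone; one level serves throughout, B3LYP-D3(BJ)/def2-SVP, and the energies are electronic; the zero of every barrier is the separated molecules. This step's barrier stands at 12.3 kcal/mol in a conductor-like polarizable continuum model of acetonitrile and at 10.8 kcal/mol in the SMD (solvation model based on density) continuum model of acetonitrile, a shift of -1.5 kcal/mol with the change of model. Looking at all 647 counted steps of this class, this change of model moves the barrier by -1.4 kcal/mol in the median; -1.7 kcal/mol to -1.0 kcal/mol covers eight of ten steps; this step is one of the counted; it lies within that span. As for a further step of this class, the estimate of the barrier in the SMD model of acetonitrile is the value in the conductor-like model of acetonitrile less 1.4 kcal/mol, the margin being 0.4 kcal/mol, the farthest that the span runs from its median; that margin is on the change of model alone. With this step's own numbers the rule reads 12.3 kcal/mol less 1.4 kcal/mol, or 10.9 kcal/mol, while the SMD model of acetonitrile gives 10.8 kcal/mol, so that 0.1 kcal/mol lies between the two, inside the margin; the barrier in the conductor-like model of acetonitrile, left as it is, lies 1.5 kcal/mol from the value computed in the SMD model of acetonitrile.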